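In `CN1[CH2:7][CH:8]=[C:1](c2ccc(Cl)cc2)[CH2:9]1>>Cn1[cH:7][cH:8][c:1](-c2ccc(Cl)cc2)[cH:9]1.[H][H]`, the bonds to be broken are H7-C7 and C9-H9, and the bond to be made is H7-H9. The step drawn here, read from left to right, is a loss of dihydrogen from a five-membered ring (a 1,4-elimination across the ring).

What are you looking at on the left? The reactant is a five-membered ring of one nitrogen and four carbons, and you can walk round it: nitrogen, C7, C8, C1, C9, and back to nitrogen. The nitrogen carries a methyl group and bears no hydrogen. C7 and C9 are the two ring carbons bonded to nitrogen, and each of them is a methylene carbon with two hydrogens. H7 is one of the pair on C7, and H9 is one of the pair on C9. What lies between these two carbons on the other side of the ring? C8 and C1, joined by the ring's one double bond. C8 bears a single hydrogen. C1 bears no hydrogen; it carries a chlorophenyl group, with the chlorine para to the bond that joins this group to the ring.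

Which atoms give something up? C7 gives up H7 and C9 gives up H9, and these two hydrogens leave as one molecule, the second product. And the ring bonds? C7-C8 rises to a double bond, C1-C9 rises to a double bond, and C8-C1 drops to a single bond. On the right you have a pyrrole ring, `Cn1[cH:7][cH:8][c:1](-c2ccc(Cl)cc2)[cH:9]1`, with its two new double bonds; C7 and C9 now bear one hydrogen each, and the methyl and chlorophenyl groups stay where they were.

Gas phase, electronic energies, barriers from the reactant at its lowest located minimum; the geometries come from B3LYP-D3(BJ)/def2-SVP. This step's barrier reads 47.3 kcal/mol at B3LYP/def2-SVP and 45.8 kcal/mol at B3LYP-D3(BJ)/def2-SVP, a move by -1.5 kcal/mol. Over 149 steps of the class, computed alike, that change has a median of -1.5 kcal/mol; its middle eight tenths run from -2.1 kcal/mol to -0.9 kcal/mol: this step lies inside that span. A next step of this class computed alike: its barrier at B3LYP/def2-SVP plus the class's median, give or take 0.6 kcal/mol, is what to expect at B3LYP-D3(BJ)/def2-SVP: it held in eight of ten or more of these steps. On this step itself 47.3 kcal/mol with the median added gives 45.8 kcal/mol, 0.0 kcal/mol from the 45.8 kcal/mol at B3LYP-D3(BJ)/def2-SVP: within that allowance.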